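Look at the step on the board with me: `C[C:1](C#N)=[N+:5]=[N-:9].N#C[C:7]#[CH:3]>>C[C@@:1]1(C#N)[N:5]=[N:9][C:7](C#N)=[CH:3]1`. The step drawn here, read from left to right, is a 1,3-dipolar cycloaddition of a diazo compound to an alkyne.

Which bonds have to be made, and which broken? C1-C3 and N9-C7 form, and you will find no bond that breaks. What are the two molecules? On the left you have a diazo compound whose carbon, C1, carries a methyl group and a cyano group and is double-bonded to N5. N5 bears a formal plus charge, and the end nitrogen, N9, bears a formal minus charge. Its partner is an alkyne: C3 carries a hydrogen, C7 carries a cyano group, and a triple bond joins the two. What becomes of the bonds already there? C1-N5 drops to a single bond, and C3-C7 is a double bond in the product. Now read the product. You see a ring of five atoms, C1, N5, N9, C7 and C3, and no formal charges. C1 has four different neighbours and is drawn as a single stereocentre.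

Every barrier is taken from the separated molecules; barriers are told in electronic energy, at B3LYP-D3(BJ)/def2-SVP; the geometries are those optimised in the gas phase, and a solvent model enters by single-point energies on them. In the gas phase this step's barrier is 11.4 kcal/mol; in a conductor-like polarizable continuum model of toluene it is 11.3 kcal/mol, a shift of -0.1 kcal/mol with the change of medium. Taking the 739 counted steps of the class together, the median of the shifts is +1.0 kcal/mol, and +0.1 kcal/mol to +1.7 kcal/mol is the span of eight in ten; this step is one of the counted; it lies below that span. Turning to a further step of this class, its barrier in the gas phase plus 1.0 kcal/mol stands for the one in the conductor-like model of toluene; the margin on that is 0.9 kcal/mol, the span's greatest distance from the median; the margin speaks of the shift alone and leaves open whether the continuum model is right; the margin of this class is larger than half of its median shift (0.9 kcal/mol against 1.0 kcal/mol): in eight of ten counted steps the barrier shifts the same way, by +0.1 kcal/mol at one end and +1.7 kcal/mol at the other, so the class gives the direction and not the size. Worked through for this step, 11.4 kcal/mol plus 1.0 kcal/mol equals 12.4 kcal/mol; the barrier computed in the conductor-like model of toluene is 11.3 kcal/mol, and that leaves 1.1 kcal/mol, outside the margin; with nothing added the gap would be 0.1 kcal/mol: on this step the rule does worse than leaving the barrier as it is.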